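A tert-butoxy group and a trifluoromethyl group sit on the two alkene carbons of the ring, and each of those carbons has a methylene neighbour bonded to nitrogen, in the reaction as drawn: `CC(C)(C)O[C:1]1=[C:5](C(F)(F)F)[CH2:2][N:3]=[N:4][CH2:6]1>>CC(C)(C)O[C:1]([C:5](C(F)(F)F)=[CH2:2])=[CH2:6].[N:3]#[N:4]`. As drawn, from left to right, this step is a retro-Diels-Alder loss of dinitrogen from a 3,6-dihydropyridazine to a diene. The reactant is one molecule, a six-membered ring of four carbons and two nitrogens. The tert-butoxy oxygen stands on C1 and the trifluoromethyl group on C5, the two ends of the ring's carbon-carbon double bond. Across the ring, N3 and N4 share a nitrogen-nitrogen double bond, and each nitrogen holds one methylene carbon: N3 holds C2, N4 holds C6. The product side has two molecules. One is an open chain of four carbons, running C6, C1, C5, C2, with a methylene at each end and the ether oxygen and the trifluoromethyl group on its two inner carbons. The other is dinitrogen, built from N3 and N4 and bonded to nothing else. C2-N3 breaks, and C6-N4 breaks in the same step, which opens the ring and frees the nitrogen pair. No new bond joins atoms that were apart in the reactant. C2-C5 rises to a double bond. C1-C6 rises to a double bond as well. C5-C1 drops to a single bond, and it becomes the link between the two alkene units of the chain. N4-N3 rises to a triple bond. Everything here is at B3LYP-D3(BJ)/def2-SVP in the gas phase, the geometries and harmonic frequencies too; in this class one molecule becomes two; the two reaction energies told here are taken between the separate, relaxed molecules of the two sides, as the product side's energy less the reactant side's; each species counts as an ideal gas at 1 atm, 298.15 K. The correction of this step is -13.8 kcal/mol: its reaction energy is -30.4 kcal/mol in electronic energy and -44.2 kcal/mol in free energy. -11.4 kcal/mol is the entropy term by itself: splitting one molecule into two trades vibration for translation and rotation; the rest of the correction, -2.4 kcal/mol, is zero-point energy and thermal enthalpy. Class aside, over 8,144 computed steps in which one molecule becomes two, none larger than 24 non-hydrogen atoms, the correction has a median of -15.1 kcal/mol, and four in five lie between -17.1 kcal/mol and -13.3 kcal/mol; for a step whose class is not counted, that gives: electronic reaction energy less 15.1 kcal/mol, margin 2.0 kcal/mol. That margin comes from the steps counted, most of which lose a small molecule, and does not hold for every class: many steps that split a molecule take off about 18 kcal/mol. The 345 steps counted for this class have their median correction at -14.8 kcal/mol, and four in five of the corrections lie between -15.4 kcal/mol and -14.1 kcal/mol; this step lies over that range. With the class known, take 14.8 kcal/mol off a further step's electronic reaction energy to get the one in free energy, with a margin of 0.7 kcal/mol, that range's farthest reach from its median; the two margins come from how far the corrections scatter; the error of the level itself is in neither. On this step, by the count of molecules alone, -30.4 kcal/mol less 15.1 kcal/mol gives -45.5 kcal/mol, 1.3 kcal/mol from the computed -44.2 kcal/mol: inside the count's margin of 2.0 kcal/mol. Worked with the class's median, -30.4 kcal/mol less 14.8 kcal/mol comes to -45.2 kcal/mol, 1.0 kcal/mol from the computed -44.2 kcal/mol, outside the class's margin of 0.7 kcal/mol; here the class's rule comes nearer. On the same geometries the more reliable ωB97M-V/def2-TZVP gives this step an electronic reaction energy of -36.5 kcal/mol.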